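`C1CC1[N+:9](=[CH2:2])[O-:6].O=[N+]([O-])/[CH:4]=[CH:1]/C(F)(F)F`

I need two new bonds, C2-C1 and O6-C4, in this reaction: `C1CC1[N+:9](=[CH2:2])[O-:6].O=[N+]([O-])/[CH:4]=[CH:1]/C(F)(F)F>>O=[N+]([O-])[C@H:4]1[O:6][N:9](C2CC2)[CH2:2][C@@H:1]1C(F)(F)F`. C2-N9 drops to a single bond. C1-C4 drops to a single bond. As drawn, from left to right, this step is a 1,3-dipolar cycloaddition of a nitrone to an alkene.

I take the structures one at a time. One partner is `[CH2:2]=[N+:9]([O-:6])C1CC1`. C2 is its methylene end, double-bonded to N9. N9 also holds O6 and a three-membered carbon ring. The other partner is `O=[N+]([O-])/[CH:4]=[CH:1]/C(F)(F)F`. C4 bears the nitro group, C1 bears the trifluoromethyl group, and a double bond joins the two. I pair the atoms as drawn: C2 goes to C1, and O6 goes to C4. That closes a ring in the product, `O=[N+]([O-])[C@H:4]1[O:6][N:9](C2CC2)[CH2:2][C@@H:1]1C(F)(F)F`. I count that ring: C4, O6, N9, C2, C1, five atoms. The three-membered ring stays on N9. The nitro group stays on C4, and the trifluoromethyl group stays on C1. The path I follow is the endo one, with the nitro group as the reference group.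

Three things are open for me: where the transition state lies, how high it stands, and whether the two new bonds change together or one after the other. I commit to no answer yet. I fix my terms now. Energies are given in electronic energy at B3LYP-D3(BJ)/def2-SVP in the gas phase and a barrier is counted from the complex of the two partners, unless something else is named. By bond order is meant the Wiberg bond order in the IAO basis.

I walk the path from the reactant end. My eyes go to C2-C1 and O6-C4. 23% into the stretch of the path in which the bonds change, the electronic energy at B3LYP-D3(BJ)/def2-SVP in the gas phase stands at 4.6 kcal/mol above the complex of the two partners; C2-C1 is 2.37 Å long (bond order 0.21), O6-C4 is 2.31 Å long (0.17).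

Where does the transition state lie? 43% of the stretch of the path in which the bonds change lies before the transition state. How high does it stand? The calculation gives a barrier of 6.7 kcal/mol at B3LYP-D3(BJ)/def2-SVP in the gas phase, in electronic energy, above the complex of the two partners. Beside it I place a barrier of 10.4 kcal/mol at ωB97M-V/def2-TZVP//B3LYP-D3(BJ)/def2-SVP in the gas phase, in electronic energy, above the complex of the two partners.

Is this transition state early or late? Early or late is judged here by the bond orders: on average the two forming bonds have come 36% of their way at the transition state (early under 40%, late over 60%), which makes it early; the place on the way, in per cent of the stretch, is a second measure. Which of the two new bonds has come further at that point? At the transition state, O6-C4 is less advanced than C2-C1. Do C2-C1 and O6-C4 change together or one after the other? Along the path O6-C4 lags behind C2-C1. The path has a single stage.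

I cross to the other side of the barrier and go back to C2-C1 and O6-C4. 99% into the stretch of the path in which the bonds change, the electronic energy at B3LYP-D3(BJ)/def2-SVP in the gas phase stands at 19.9 kcal/mol below the complex of the two partners; C2-C1 is 1.57 Å long (bond order 0.94), O6-C4 is 1.45 Å long (0.95). The path goes on beyond the point at 99% of that stretch: the energy there is still 8.0 kcal/mol above the minimum at the product end of the path. For the whole step I get a -27.9 kcal/mol reaction energy at B3LYP-D3(BJ)/def2-SVP in the gas phase, in electronic energy, between the minima at the two ends of the path.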